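The bonds to be made and broken are named by the labels of `CO[C:3](C)=[C:9]=O.FC[CH:2]=[O:1]>>CO[C@@:3]1(C)[C:9](=O)[O:1][C@@H:2]1CF`. The step drawn here, read from left to right, is a [2+2] cycloaddition of a ketene with a carbonyl compound to a beta-lactone. Two bonds have to be made, C3-C2 and C9-O1. No bond breaks outright: C3-C9 drops to a single bond and C2-O1 drops to a single bond, so the atoms of each of these pairs stay linked. One molecule is a ketene. Its central carbon, C9, is doubly bonded to C3 on one side and to a terminal oxygen on the other. C3, the substituted end of the ketene, bears a methoxy group and a methyl group and carries no hydrogen. The other molecule is fluoroacetaldehyde. C2 is its carbonyl carbon, bearing one hydrogen and a fluoromethyl group, and O1 is its carbonyl oxygen, which bears no other substituent. The pairing of the atoms is fixed by the labels: the ketene end C3 joins the carbonyl carbon C2, and the central ketene carbon C9 joins the carbonyl oxygen O1. The fluorine, the methoxy group and the methyl group stay where they are drawn, and the terminal oxygen on C9 remains doubly bonded to it. New in the product is a four-membered ring of C3, C2, O1 and C9, a cyclic ester with its carbonyl group at C9. C3 now bears four carbon or oxygen substituents and no hydrogen, and both C3 and C2 are drawn as stereocentres with a defined configuration. Both barriers are electronic energies in the gas phase, counted from the separated molecules, on geometries from B3LYP-D3(BJ)/def2-SVP. This step's barrier reads 16.0 kcal/mol at M06-2X/def2-TZVP and 14.8 kcal/mol at ωB97M-V/def2-TZVP, a move by -1.2 kcal/mol. Among the 357 steps of its class computed alike the median move is -0.9 kcal/mol; between -1.3 kcal/mol and 0.0 kcal/mol lie eight of ten: this step lies inside that span. Add the class's median to a barrier at M06-2X/def2-TZVP: in eight of ten or more of these steps the sum lay within 0.9 kcal/mol of the barrier at ωB97M-V/def2-TZVP; on a next step of the class allow for as much. Tried on this step: 15.1 kcal/mol expected, 14.8 kcal/mol found at ωB97M-V/def2-TZVP: off by 0.3 kcal/mol, inside the allowance.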